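`CC[C:4](=[O:1])[C:8]1=[C:7]([CH3:2])CCCC1`

The bonds to account for are H2-C2, which breaks, and H2-O1, which forms, in `CC[C:4](=[O:1])[C:8]1=[C:7]([CH3:2])CCCC1>>CC/[C:4]([OH:1])=[C:8]1\CCCC[C:7]1=[CH2:2]`. What exactly does the drawing commit us to? The ring holds six carbons. C7 and C8 are two of them, joined by a double bond. C8 carries the carbonyl carbon C4, which holds O1 and an ethyl group, and C7 carries the methyl carbon C2, which holds H2. H2 has to pass from C2 to O1, and the drawn bonds have to rearrange with it. Read across to the right-hand side, C2-C7 rises to a double bond and C8-C4 rises to a double bond, while C7-C8 drops to a single bond and C4-O1 drops to a single bond.

As drawn, from left to right, this step is a [1,5] sigmatropic shift of hydrogen from a methyl group, cis to the carbonyl group, to the oxygen of an enone or enal, giving a dienol.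

A class name gives no height, so a sceptic asks what the height rests on. The saddle point and the minima on both sides were optimised at B3LYP-D3(BJ)/def2-SVP, and each other level here is a single point on those geometries. Two questions are open. How high is the barrier to this shift of H2? And how far does that number differ from level to level?

Before any energy, the convention: what follows is electronic energy at B3LYP-D3(BJ)/def2-SVP in the gas phase, with each barrier counted from the reactant at its lowest located minimum, wherever nothing else is named. The step faces a barrier that comes to 28.2 kcal/mol in electronic energy above the reactant at its lowest located minimum at B3LYP-D3(BJ)/def2-SVP in the gas phase. The first single point gives a barrier that comes to 28.5 kcal/mol in electronic energy above the reactant at its lowest located minimum at B3LYP/def2-SVP//B3LYP-D3(BJ)/def2-SVP in the gas phase. The second single point gives a barrier that comes to 33.9 kcal/mol in electronic energy above the reactant at its lowest located minimum at M06-2X/6-31G(d)//B3LYP-D3(BJ)/def2-SVP in the gas phase.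

What separates the two ends of the path? The calculation assigns the step a 12.3 kcal/mol reaction energy in electronic energy between the reactant and the product, each at its lowest located minimum at B3LYP-D3(BJ)/def2-SVP in the gas phase. The first single point brings a 13.0 kcal/mol reaction energy in electronic energy between the reactant and the product, each at its lowest located minimum at B3LYP/def2-SVP//B3LYP-D3(BJ)/def2-SVP in the gas phase. From the second comes a 15.0 kcal/mol reaction energy in electronic energy between the reactant and the product, each at its lowest located minimum at M06-2X/6-31G(d)//B3LYP-D3(BJ)/def2-SVP in the gas phase.

How large is each shift of the barrier, then, and in which direction? For the first single point, with B3LYP-D3(BJ)/def2-SVP as the reference, B3LYP/def2-SVP//B3LYP-D3(BJ)/def2-SVP moves the barrier, counted from the reactant at its lowest located minimum, by no more than 0.3 kcal/mol, in electronic energy in the gas phase: the two values count as about the same. For the second, with B3LYP-D3(BJ)/def2-SVP as the reference, M06-2X/6-31G(d)//B3LYP-D3(BJ)/def2-SVP gives a barrier, counted from the reactant at its lowest located minimum, that is 5.7 kcal/mol higher, in electronic energy in the gas phase.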